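`CC[C:3]([N-:6][N+:8]#[C:5]C)=[O:1]`

An ethyl group sits on C3, the carbon of the carbonyl group, and a methyl group sits on C5, the carbon at the end of the chain, in `CC[C:3]([N-:6][N+:8]#[C:5]C)=[O:1]>>CC[c:3]1[n:6][n:8][c:5](C)[o:1]1`. As drawn, from left to right, this step is a ring closure of an N-acyl nitrile imine to a 1,3,4-oxadiazole.

What does the reactant look like around these groups? It is one open-chain molecule, neutral overall, in which five atoms are linked in the sequence O1, C3, N6, N8, C5. C3 has three neighbours: O1, N6 and the ethyl group. C5 has two: N8 and the methyl group. None of the five atoms bears a hydrogen, and the ethyl and methyl groups are the only substituents on the chain.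

Where do the formal charges stand? N6 bears the negative charge and its neighbour N8 the positive charge, so the two charges sit on adjacent nitrogens. O1 and C5, the two ends of the chain, carry no formal charge.

Which bonds change? One bond forms: C5-O1, joining the two ends of the chain. No bond breaks, and no hydrogen moves. Read with localised bonds in the product, the other three bonds change their drawn order. C3-O1, a double bond in the reactant, drops to a single bond. N6-C3, a single bond in the reactant, rises to a double bond. C5-N8, a triple bond in the reactant, is a double bond in the product.

What is new in the product? It has a five-membered ring, closed through O1, which now bears two carbons, and it has no formal charges.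

On geometries from B3LYP-D3(BJ)/def2-SVP throughout: electronic energies in the gas phase, with barriers from the reactant at its lowest located minimum. 6.9 kcal/mol at B3LYP-D3(BJ)/def2-SVP, 6.0 kcal/mol at B3LYP-D3(BJ)/def2-TZVP: this step's barrier moves by -0.9 kcal/mol between the two. The class's own record, 97 steps computed alike: a median move of -0.2 kcal/mol, eight of ten from -0.9 kcal/mol to -0.1 kcal/mol: this step lies at the lower edge of that span. The class's median move, -0.2 kcal/mol, is small: what counts on a next step of this class computed alike is the allowance: the barrier at B3LYP-D3(BJ)/def2-SVP with the median added came within 0.7 kcal/mol of the barrier at B3LYP-D3(BJ)/def2-TZVP in eight of ten or more of these steps. For this step the sum is 6.7 kcal/mol and the barrier at B3LYP-D3(BJ)/def2-TZVP 6.0 kcal/mol: 0.7 kcal/mol apart, within the allowance; without the median added the miss is 0.9 kcal/mol; this step is itself among the 97 steps counted.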